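What does it do to a four-membered ring closure when the carbon that takes the new bond carries a hydroxy group in place of a methyl group? Let us put both on the board. The hydroxy member is `C/[N:9]=[C:8](C)/[C:4](N)=[CH:5]/O>>C[N:9]1[CH:5](O)[C:4](N)=[C:8]1C`, and the methyl member is `C/[N:9]=[C:8](C)/[C:4](N)=[CH:5]/C>>C[N:9]1[CH:5](C)[C:4](N)=[C:8]1C`.

We read the skeleton off the drawings. It is a chain of four reacting atoms, N9, C8, C4 and C5, with a double bond at either end of it. The C5-N9 bond forms and closes the ring. C4-C5 drops to a single bond, C4-C8 rises to a double bond, and C8-N9 drops to a single bond. The amino group on C4, the methyl group on C8 and the methyl group on N9 are common to both members. The one group that varies sits directly on C5, an atom that takes up a new bond.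

We have three questions on the board. How high is the climb in each member? How far has the ring-closing bond come at the top of it? Where does each step end?

We begin with the climb, and for that we need a convention: what follows is electronic energy at ωB97M-V/def2-TZVP on geometries from B3LYP-D3(BJ)/def2-SVP in the gas phase wherever nothing else is named, with each barrier counted from the minimum at the reactant end of the path. With it in place, the calculation gives that going from the methyl member to the hydroxy member lowers the barrier in electronic energy above the minimum at the reactant end of the path at ωB97M-V/def2-TZVP//B3LYP-D3(BJ)/def2-SVP in the gas phase by 7.0 kcal/mol, from 42.7 kcal/mol to 35.7 kcal/mol.

Now we look at the transition states themselves. The reacting atoms form a ring of four atoms in each, and on their place along the path the calculation finds that the transition state is central in both members.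

The varied group stands on C5. The bond we ask about is C5-N9, the only one in the list that is new as drawn. A word on the yardstick: the bond orders are of Wiberg's kind, in the IAO basis, at B3LYP-D3(BJ)/def2-SVP. By that yardstick the calculation finds that the share of its change in bond order that C5-N9 has made at the transition state of the methyl member, 56%, is larger than that at the transition state of the hydroxy member, 49%.

That leaves the far end of the path, the closed ring with its substituent still on C5. For the two products the calculation gives that the reaction energy in electronic energy between the minima at the two ends of the path at ωB97M-V/def2-TZVP//B3LYP-D3(BJ)/def2-SVP in the gas phase for the hydroxy member, 13.7 kcal/mol, is higher than that for the methyl member, 11.4 kcal/mol.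

We keep one more pair of values on the board, taken at the level of the geometries themselves. There the calculation gives a barrier of 36.4 kcal/mol in electronic energy above the minimum at the reactant end of the path at B3LYP-D3(BJ)/def2-SVP in the gas phase for the hydroxy member. Beside it the calculation gives a barrier of 41.5 kcal/mol in electronic energy above the minimum at the reactant end of the path at B3LYP-D3(BJ)/def2-SVP in the gas phase for the methyl member.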